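`C/[N+:9]([CH2-:3])=[CH:6]\C.C[CH:7]=[CH2:4]>>C[N:9]1[CH2:3][CH2:4][C@@H:7](C)[C@H:6]1C`

`C/[N+:9]([CH2-:3])=[CH:6]\C.CO[CH:7]=[CH2:4]>>CO[C@H:7]1[C@@H:6](C)[N:9](C)[CH2:3][CH2:4]1`

One class holds both reactions shown: taken from left to right as drawn, either one is a 1,3-dipolar cycloaddition of an azomethine ylide to an alkene.

One group separates the two structures: C7 carries a methyl group in the methyl member and a methoxy group in the methoxy member. On the left-hand side of each reaction stands the same azomethine ylide, with a positive formal charge on N9 and a negative one on C3, beside an alkene whose double bond joins C7 and C4. On the right-hand side stands one neutral molecule, a saturated five-membered ring of N9, C3, C4, C7 and C6. In both reactions the right-hand side has two new bonds, C6-C7 and C3-C4. No connection between atoms is gone: C6-N9 drops to a single bond, C7-C4 drops to a single bond, and the formal charges disappear. The changed group sits on C7 on each side, an atom whose bonds change: an alkene carbon on the left-hand side, a ring carbon bonded to C6 and C4 on the right-hand side.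

Gas phase and electronic energy are common to the four reaction energies; right-hand side less left-hand side, taken between the separate, relaxed molecules of the two sides: that is either member's reaction energy; lower means further towards the negative; at 1.0 kcal/mol or less apart, two reaction energies are too close to call; the same structures, those optimised at B3LYP-D3(BJ)/def2-SVP, are used at both levels. The reaction energies at B3LYP-D3(BJ)/def2-SVP are -71.0 kcal/mol (the methyl member) and -67.6 kcal/mol (the methoxy member); the two differ by 3.4 kcal/mol, with the methyl member the lower. The methyl member's reaction energy at ωB97M-V/def2-TZVP amounts to -76.8 kcal/mol, the methoxy member's to -73.7 kcal/mol; the methyl member's reaction energy is the lower of the two, by 3.1 kcal/mol. On paper, the methoxy member's reaction forwards and the methyl member's backwards add up to an exchange, whose energy is the methoxy member's reaction energy less the methyl member's. Between B3LYP-D3(BJ)/def2-SVP and ωB97M-V/def2-TZVP the shifts in reaction energy are -5.8 kcal/mol for the methyl member, -6.1 kcal/mol for the methoxy member: the difference goes from +3.4 kcal/mol to +3.1 kcal/mol, a change of 0.3 kcal/mol. For this class the count runs over 381 pairs, which draw on 354 reactions: signs aside, the median is 6.8 kcal/mol for a reaction energy's shift and 0.6 kcal/mol for a difference's change, and 1.3 kcal/mol bounds the change in eight pairs out of ten; ranking is possible at B3LYP-D3(BJ)/def2-SVP for 298 pairs: at ωB97M-V/def2-TZVP the ranking comes out the same in 265, opposite in 1, too close to call in 32; this pair is part of that count. For a pair of the class that was not counted, carry the difference at B3LYP-D3(BJ)/def2-SVP over unchanged; eight times out of ten the difference at ωB97M-V/def2-TZVP lies within 1.3 kcal/mol of that; the ranking is kept in 265 of 298 ranked pairs; one reaction energy alone shifts by 6.8 kcal/mol in the median, at least double the 0.6 kcal/mol of a difference; agreement between the two settings is counted; the accuracy of either level is a separate matter. The rule, applied to this pair, misses by 0.3 kcal/mol, within the 1.3 kcal/mol allowed; at B3LYP-D3(BJ)/def2-SVP as at ωB97M-V/def2-TZVP, the lower reaction energy belongs to the methyl member.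

How often such an estimate holds was counted on some computed cases of the class; for further cases it may hold less often.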